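`CCC(=O)c1ccc([N:3]2[CH2:4][C:6]2(C#N)C#N)cc1`

Which bonds have to be made and broken among N3, C4 and C6 in `CCC(=O)c1ccc([N:3]2[CH2:4][C:6]2(C#N)C#N)cc1>>CCC(=O)c1ccc([N+:3](=[CH2:4])[C-:6](C#N)C#N)cc1`?

As drawn, from left to right, this step is a ring opening of an aziridine to an azomethine ylide.

C6-C4 breaks, and N3-C4 rises to a double bond. One bond is lost and none forms between atoms that stood apart in the reactant. N3 and C6 are bonded on both sides of the arrow, by a single bond as drawn.

What does the reactant hold at these three atoms? Its ring is three-membered, with one nitrogen and two carbons: N3, C4 and C6. N3 has three single bonds: one to C4, one to C6 and one to a benzene ring outside the small ring. C4 is a methylene carbon with two hydrogens, bonded to N3 and C6. C6 bears no hydrogen. Its four bonds go to N3, to C4 and to two cyano groups, and both cyano groups stand on this one carbon.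

What else does the molecule carry? The benzene ring has two substituents, para to each other: N3 on one side and a ketone on the other. The carbonyl carbon of that ketone is bonded to the benzene ring and to an ethyl group. All of this is drawn alike on both sides of the arrow.

What is new in the product? The three-membered ring is gone, and the chain C4, N3, C6 is open at its two ends. N3 now bears a formal positive charge and a double bond to the methylene end C4. C6 bears a formal negative charge and keeps its two cyano groups. The two formal charges sum to zero, and the product is neutral overall, as the reactant is.

Gas phase, electronic energies, barriers from the reactant at its lowest located minimum; the geometries come from B3LYP-D3(BJ)/def2-SVP.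

Between B3LYP-D3(BJ)/def2-SVP and ωB97M-V/def2-TZVP this step's barrier moves by +8.1 kcal/mol: from 24.7 kcal/mol to 32.8 kcal/mol.

In its class, 57 steps computed alike, the same change comes to +8.1 kcal/mol in the median and to between +7.3 kcal/mol and +8.3 kcal/mol in eight of ten: this step lies inside that span.

A next step of this class computed alike: its barrier at B3LYP-D3(BJ)/def2-SVP plus the class's median, give or take 0.8 kcal/mol, is what to expect at ωB97M-V/def2-TZVP: it held in eight of ten or more of these steps.

Held against this step: the sum, 32.8 kcal/mol, lies 0.0 kcal/mol from the barrier at ωB97M-V/def2-TZVP, 32.8 kcal/mol: inside the allowance.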